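Let us start with what sits on the board. One molecule is `C=C/[CH:7]=[N+:5](/C)[CH2-:2]`, the other `C[C:1]#[C:6]c1ccoc1`. In the first drawing, C7 carries a vinyl group and is joined by a double bond to N5. N5 bears a methyl group and the formal positive charge. C2 is a bare methylene end, attached to N5, and it has the formal negative charge. In the second drawing, a triple bond links C1 and C6. C1 carries a methyl group, and C6 carries a furan ring.

We can see that the two ends of each molecule differ, so there are two ways to join them. Path 1 is drawn as `C=C/[CH:7]=[N+:5](/C)[CH2-:2].C[C:1]#[C:6]c1ccoc1>>C=C[C@@H:7]1[N:5](C)[CH2:2][C:6](c2ccoc2)=[C:1]1C`. Here C7-C1 and C2-C6 form. Path 2 is drawn as `C=C/[CH:7]=[N+:5](/C)[CH2-:2].C[C:1]#[C:6]c1ccoc1>>C=C[C@H:7]1[N:5](C)[CH2:2][C:1](C)=[C:6]1c1ccoc1`. Here C7-C6 and C2-C1 form. In both drawings C7-N5 drops to a single bond, C1-C6 drops to a double bond, and a five-membered ring closes through N5. In the ring of path 1, the methyl-bearing C1 stands next to C7, and the furan-bearing C6 stands next to C2. In the ring of path 2, the furan-bearing C6 stands next to C7, and the methyl-bearing C1 stands next to C2.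

What would one expect from these structures alone? The forecaster reasoned that C2 would be the more nucleophilic end and that its bond would form ahead of the other. It thought that the lagging carbon should be the one best able to carry the developing charge and radical character. The forecaster argued that the furan ring on C6 could delocalize that character, whereas the methyl group on C1 would offer only weak stabilization. The forecaster judged that placing the furan ring beside the vinyl-bearing C7 would cost only a little. The forecaster expected that path 2 would have the lower barrier.

Unless something else is named, barriers are counted from the separated molecules and given in electronic energy, in the gas phase, at ωB97M-V/def2-TZVP//B3LYP-D3(BJ)/def2-SVP. The blind forecast that path 2 would have the lower barrier does not hold: the barrier in electronic energy above the separated molecules at ωB97M-V/def2-TZVP//B3LYP-D3(BJ)/def2-SVP in the gas phase on path 1, 3.0 kcal/mol, and that on path 2, 2.2 kcal/mol, are about the same.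

Now we put the two barriers side by side. The barrier in electronic energy above the separated molecules at ωB97M-V/def2-TZVP//B3LYP-D3(BJ)/def2-SVP in the gas phase of path 2 and that of path 1 lie 0.8 kcal/mol apart, which counts as about the same. Path 2 and path 1 lie too close to name a winner.

Next we walk up to each saddle point and ask how far the new bonds have come. Charges are IAO charges and bond orders are Wiberg bond orders in the IAO basis, at B3LYP-D3(BJ)/def2-SVP. Take path 1, where the optimised structure has 2.55 Å for C7-C1 and 2.34 Å for C2-C6 at the transition state of path 1. Turning to path 2, C2-C1 at the transition state of path 2, 2.29 Å, is shorter than C7-C6, 2.83 Å. C2-C1 is further along than C7-C6 at the transition state of path 2. On position along the path, the transition state is early in both paths.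

We also ask about the charge at the two ends of the molecule that holds N5, and the two paths are about the same in the charge on C7 and the charge on C2, all at the transition state. For the two products, the reaction energy in electronic energy between the separate, relaxed molecules of the two sides at ωB97M-V/def2-TZVP//B3LYP-D3(BJ)/def2-SVP in the gas phase on path 1, -81.0 kcal/mol, and that on path 2, -80.9 kcal/mol, are about the same. Last on the board, the barrier in electronic energy above the separated molecules at B3LYP-D3(BJ)/def2-SVP in the gas phase on path 2, -2.3 kcal/mol, is lower than that on path 1, 0.9 kcal/mol.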